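`COC[C:6]1=[CH:1][C:3](=O)[C@@H:7]1C#N`

Groups on the reacting atoms, as drawn: C7 carries a cyano group and one hydrogen, C6 carries a methoxymethyl group, C3 is a carbonyl carbon with its oxygen, and C1 carries one hydrogen. The reaction as drawn: `COC[C:6]1=[CH:1][C:3](=O)[C@@H:7]1C#N>>COC/[C:6]([CH:1]=[C:3]=O)=[CH:7]\C#N`. The step drawn here, read from left to right, is an electrocyclic ring opening of a cyclobutenone to a vinylketene.

Notes on the reactant. Its ring has four members, all carbon, running C6, C1, C3, C7 and back to C6. C6 and C1 share the ring double bond. C3 is bonded to C1 and to C7, and its oxygen stands outside the ring. C7 is the one saturated ring carbon, bonded to C3 and to C6, and it is drawn as a stereocentre with a defined configuration. The cyano group is attached to C7 through its own carbon. The methoxymethyl group is attached to C6 through its methylene carbon, and the ether oxygen stands on that methylene.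

Now the bonds. C3-C7 breaks, and that opens the ring. C3-C1 rises to a double bond. C6-C7 rises to a double bond. C1-C6 drops to a single bond. All four of these bonds are ring bonds of the reactant. The carbon-oxygen double bond at C3, the cyano group and the methoxymethyl group stand outside this list of changes.

The product `COC/[C:6]([CH:1]=[C:3]=O)=[CH:7]\C#N` is an open chain with no ring. C3 now bears its oxygen and a double bond to C1, which makes up the ketene end. C7 now bears a double bond to C6, alongside its cyano group and its hydrogen, and the stereocentre is gone.

Both barriers count from the minimum at the reactant end of the path, at B3LYP-D3(BJ)/def2-SVP, with geometries and harmonic frequencies of that level, as an ideal gas at 298.15 K and 1 atm; in this class one molecule passes through the saddle point. From electronic to Gibbs free energy a barrier adds three changes: zero-point energy, thermal enthalpy, and entropy times minus the temperature. A correction of -1.5 kcal/mol leads from 16.7 kcal/mol in electronic energy to 15.2 kcal/mol in free energy. Over 96 counted reactions of the class: a median of -1.4 kcal/mol, -2.0 kcal/mol to -1.0 kcal/mol for four in five; here it lies inside that range. A margin of 0.6 kcal/mol around the electronic barrier less 1.4 kcal/mol took in at least four in five of these reactions: keep it for a further reaction. 16.7 kcal/mol less 1.4 kcal/mol leaves 15.3 kcal/mol; computed: 15.2 kcal/mol; the gap, 0.1 kcal/mol, lies inside the margin.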